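Put the step on the board and read it with me: `Brc1ccc(-c2cc[c:6]([N:9]=[N+:1]=[N-:5])[n:8]c2)cc1>>Brc1ccc(-c2cc[c:6]3[n:9][n:1][n:5][n:8]3c2)cc1`. As drawn, from left to right, this step is an azide-tetrazole ring closure.

What did the forecaster think on first seeing these structures? The forecaster thought of the azide chain as folding back onto the ring nitrogen. You can follow that on the drawing. The chain hangs from C6 through N9, runs on through N1 and ends at N5. N8 is the ring nitrogen next to C6. In the product N5 is bonded to N8. That closes a new five-membered ring on the six-membered ring. N8-N5 is the one new bond, and no bond of the reactant is lost. The bromophenyl group stands on the other side of the pyridine ring, and the drawing leaves it untouched.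

You have nothing but the drawing so far, so what could be reasoned from it? The forecaster reasoned that the azide would have to lie roughly in the plane of the ring and point toward N8. It reasoned that the chain would then need only to bend at N1 and swing inward. It thought that the transition state would gain no special stabilization, since the ring system would take on its final character only after closure.

And the bromophenyl group? The forecaster judged that this group would draw some electron density out of the ring. That should make N8 a slightly weaker donor and raise the barrier slightly. The bromine itself was thought to lie too remote to count.

Where on the path would the saddle point lie? The forecaster pictured the N8-N5 separation there as roughly midway between the open-chain distance and the final bond length. That would place the transition state in the centre of the path, neither early nor late. It guessed one value for the barrier and one value for the N8-N5 length from this reasoning.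

Now leave the drawing and turn to the calculation. Unless something else is named, an energy here is an electronic energy at ωB97X-D/def2-TZVP on geometries from B3LYP-D3(BJ)/def2-SVP in the gas phase, and a barrier is counted from the minimum at the reactant end of the path. What kind of point are we looking at? The saddle point of this step has a single imaginary frequency of 269i cm-1.

How high is the climb? Start with a 20.8 kcal/mol barrier in electronic energy above the minimum at the reactant end of the path at B3LYP-D3(BJ)/def2-SVP in the gas phase. Does a surrounding continuum move that figure? Take one polar solvent, described in two ways. Going from the gas phase to a conductor-like polarizable continuum model of acetonitrile at B3LYP-D3(BJ)/def2-SVP, in electronic energy, lowers the barrier, counted from the reactant at its lowest located minimum, by 1.5 kcal/mol. Going from the gas phase to the SMD (solvation model based on density) continuum model of acetonitrile at B3LYP-D3(BJ)/def2-SVP, in electronic energy, lowers the barrier, counted from the reactant at its lowest located minimum, by 2.3 kcal/mol. Now take a second solvent, again described in two ways. Going from the gas phase to a conductor-like polarizable continuum model of toluene at B3LYP-D3(BJ)/def2-SVP, in electronic energy, moves the barrier, counted from the reactant at its lowest located minimum, by 0.7 kcal/mol, which counts as about the same. Going from the gas phase to the SMD (solvation model based on density) continuum model of toluene at B3LYP-D3(BJ)/def2-SVP, in electronic energy, lowers the barrier, counted from the reactant at its lowest located minimum, by 1.4 kcal/mol.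

What happens if you keep the geometries and change the method? One method gives an 18.0 kcal/mol barrier in electronic energy above the minimum at the reactant end of the path at B3LYP-D3(BJ)/6-31G(d)//B3LYP-D3(BJ)/def2-SVP in the gas phase. A second gives a 21.4 kcal/mol barrier in electronic energy above the minimum at the reactant end of the path at M06-2X/6-31G(d)//B3LYP-D3(BJ)/def2-SVP in the gas phase. A third gives a 20.2 kcal/mol barrier in electronic energy above the minimum at the reactant end of the path at PBE0-D3(BJ)/def2-TZVP//B3LYP-D3(BJ)/def2-SVP in the gas phase. The reference method gives a 22.0 kcal/mol barrier in electronic energy above the minimum at the reactant end of the path at ωB97X-D/def2-TZVP//B3LYP-D3(BJ)/def2-SVP in the gas phase. The blind forecast of 22.5 kcal/mol for the barrier in electronic energy above the minimum at the reactant end of the path at ωB97X-D/def2-TZVP//B3LYP-D3(BJ)/def2-SVP in the gas phase was 0.5 kcal/mol too high, which counts as a hit.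

And the closed ring, what does it stand at? Here the calculation has a reaction energy of -2.5 kcal/mol in electronic energy between the minima at the two ends of the path at ωB97X-D/def2-TZVP//B3LYP-D3(BJ)/def2-SVP in the gas phase.

Now the new bond itself. The optimised structures have an N8-N5 distance of 1.35 Å at the product end of the path and an N8-N5 distance of 1.97 Å at the transition state. The forecast of 2.02 Å for N8-N5 was 0.05 Å too long, which counts as a hit.

For the electrons you need a yardstick. By bond order is meant the Wiberg bond order in the IAO basis, by charge the IAO charge, at B3LYP-D3(BJ)/def2-SVP. Take the two atoms that join. The ring nitrogen comes as N8 with a charge of -0.31 e at the reactant end of the path and N8 with a charge of -0.17 e at the transition state. The end of the chain comes as N5 with a charge of -0.13 e at the reactant end of the path and N5 with a charge of -0.07 e at the transition state.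

How far have the bonds come at the saddle point? The structure there has N8-N5 with a bond order of 0.45, C6-N9 with a bond order of 1.19 and N1-N5 with a bond order of 2.09. N8-N5 stands at 37% of its change in bond order. Along the path the bonds change in one stage. The blind forecast that the transition state would be central does not hold: this is an early transition state.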